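The question is which bonds change between which atoms in this step, and what barrier the calculation gives it. Which groups sit on or next to the reacting atoms can be read off the reaction as drawn, `C/[N+:5]([CH2-:8])=[CH:4]\C#N.Br[C:9]#[CH:1]>>C[N:5]1[CH2:8][CH:1]=[C:9](Br)[C@@H:4]1C#N`. The step drawn here, read from left to right, is a 1,3-dipolar cycloaddition of an azomethine ylide to an alkyne.

In the ylide, N5 carries a methyl group and a formal positive charge, and it stands between the two carbon ends that react. One of these ends, C8, is a methylene end with a formal negative charge; it carries two hydrogens and no other group. The other end, C4, is joined to N5 by the drawn double bond and bears one hydrogen and a cyano group. The methyl group therefore sits next to both reacting carbons of the ylide, and the cyano group sits directly on one of them.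

The alkyne is a terminal one with two carbons joined by a triple bond. C9 bears the bromine and C1 bears the hydrogen.

Two bonds form. C4-C9 joins the cyano-bearing end of the ylide to the bromine-bearing carbon of the alkyne, and C8-C1 joins the methylene end to the hydrogen-bearing carbon. C9-C1, a triple bond in the alkyne, is drawn as a double bond in the product, and C4-N5, the drawn double bond of the ylide, becomes a single bond.

The product has a new ring of five atoms: N5, C8, C1, C9 and C4. The formal charges of the ylide are gone, and N5 is a neutral ring nitrogen with its methyl group. C8 is a ring methylene, and the ring double bond carries the hydrogen on C1 and the bromine on C9. C4 bears a hydrogen and the cyano group, and it is a stereocentre, drawn as one enantiomer.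

Gas phase, electronic energies, barriers from the complex of the two partners; the geometries come from B3LYP-D3(BJ)/def2-SVP. At B3LYP-D3(BJ)/def2-SVP the saddle point lies 0.4 kcal/mol below the separated molecules and above the complex to which they first bind, 5.1 kcal/mol below them: the barriers here count from that complex. The depth of the complex is no sharp number here: in a double-zeta basis close partners borrow each other's basis functions, and that lowers both the complex and the transition state by a few kcal/mol against the separated molecules. This step's barrier reads 4.7 kcal/mol at B3LYP-D3(BJ)/def2-SVP and 6.1 kcal/mol at ωB97M-V/def2-TZVP, a move by +1.4 kcal/mol. The class's own record, 137 steps computed alike: a median move of +1.1 kcal/mol, eight of ten from 0.0 kcal/mol to +1.7 kcal/mol: this step lies inside that span. The barrier at B3LYP-D3(BJ)/def2-SVP with the class's median added came within 1.1 kcal/mol of the barrier at ωB97M-V/def2-TZVP in eight of ten or more of these steps: allow for as much on a next step of the class. For this step the sum is 5.8 kcal/mol and the barrier at ωB97M-V/def2-TZVP 6.1 kcal/mol: 0.3 kcal/mol apart, within the allowance; taken as it is, the barrier at B3LYP-D3(BJ)/def2-SVP misses that at ωB97M-V/def2-TZVP by 1.4 kcal/mol; this step is one of the 137 steps counted.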